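Groups at the reacting atoms first, straight off the drawing. On the left stands the nitrile ylide `COc1cccc([C:4]#[N+:8][CH2-:5])c1`: C4 carries an aryl ring with a methoxy group meta to it, and C5 is a methylene end with two hydrogens. Beside it stands the imine `N#CC[N:2]=[CH2:3]`: N2 carries a cyanomethyl group, and C3 is a second methylene end. On the right stands a single molecule, `COc1cccc([C:4]2=[N:8][CH2:5][N:2](CC#N)[CH2:3]2)c1`. As drawn, from left to right, this step is a 1,3-dipolar cycloaddition of a nitrile ylide to an imine.

The ylide is drawn with two formal charges, plus on N8 and minus on C5, and with a triple bond between C4 and N8. The imine is neutral, with its double bond between N2 and C3. Two bonds form. C4-C3 is the new bond from the aryl-bearing carbon of the ylide to the methylene end of the imine. C5-N2 is the new bond from the methylene end of the ylide to the imine nitrogen. No bond breaks outright as drawn. C3-N2 drops to a single bond, and the triple bond at N8 appears as a double bond on the product side, where both formal charges are gone. The product holds a five-membered ring of three carbons and two nitrogens, in the sequence C4, N8, C5, N2, C3. N2 is now an amine nitrogen, and C4 is the carbon of the ring's carbon-nitrogen double bond.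

Both reaction energies are taken between the separate, relaxed molecules of the two sides, the reactant side's energy being taken off the product side's; the geometries, the harmonic frequencies and the energies all come from one level, B3LYP-D3(BJ)/def2-SVP in the gas phase; in this class two molecules become one. A correction of +5.7 kcal/mol leads from this step's reaction energy of -67.1 kcal/mol in electronic energy to -61.4 kcal/mol with zero-point energy. Joining two molecules into one turns part of their free motion into vibrations; each vibration holds zero-point energy even at absolute zero, and the product side carries more of that energy: the surplus is the correction. For the 30,156 computed steps of whatever class in which two molecules become one, the largest with 28 non-hydrogen atoms, the corrections have their median at +4.5 kcal/mol; +3.4 kcal/mol to +5.6 kcal/mol holds four in five; for a step whose class is not counted, that gives the rule by the count of molecules: electronic reaction energy plus 4.5 kcal/mol, margin 1.1 kcal/mol. That margin comes from the classes counted, most of them cycloadditions, and holds less often outside them. In this class by itself 46 steps are counted: a median correction of +5.9 kcal/mol, with four in five from +5.7 kcal/mol to +6.5 kcal/mol; this step lies at the lower end of that range. The reaction energy with zero-point energy of a further step of this class is estimated as its electronic reaction energy plus 5.9 kcal/mol, the margin being 0.6 kcal/mol (how far that range reaches from its median: at least four in five of the counted steps stay within that margin); a margin here is on the correction alone, not on the reaction energy's own accuracy. On this step, by the count of molecules alone, -67.1 kcal/mol plus 4.5 kcal/mol gives -62.6 kcal/mol, which lies 1.2 kcal/mol from the computed -61.4 kcal/mol: outside the count's margin of 1.1 kcal/mol. By the class's median, -67.1 kcal/mol plus 5.9 kcal/mol, the estimate for this step is -61.2 kcal/mol: a gap of 0.2 kcal/mol to the computed -61.4 kcal/mol, inside the class's margin of 0.6 kcal/mol; of the two the class's rule lands nearer.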